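`O=[CH2:1].N/[N:9]=[N:6]/[C-:5]=[NH2+]`

Two bonds have to be made here, C5-H1 and N9-C1, and one has to go, C1-H1. The partners are formaldehyde, `O=[CH2:1]`, and a short chain of nitrogens and one carbon, `N/[N:9]=[N:6]/[C-:5]=[NH2+]`. The whole change is `O=[CH2:1].N/[N:9]=[N:6]/[C-:5]=[NH2+]>>N/[CH:5]=[N:6]/[N:9](N)[CH:1]=O`.

Read the drawings. C1 is the carbonyl carbon of the aldehyde and carries H1. In the chain, C5 is drawn with a negative charge and sits between N6 and an iminium-type nitrogen that is drawn with the positive charge. N9 is double-bonded to N6 and carries an amino group. In the product `N/[CH:5]=[N:6]/[N:9](N)[CH:1]=O` the carbonyl carbon C1 is attached to N9 as a formyl group, and the former H1 now sits on C5. The aldehyde has given up a hydrogen at one end of the C5, N6, N9 unit and has been tied on through its carbon at the other end.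

That leaves several things open. Does all of this happen in one go, or is there a stop on the way? Where along the path is the top of the hill, and how high is it? Does H1 leave C1 as it arrives at C5, or is there a gap between the two events?

Some conventions are needed for what comes next: the level is B3LYP-D3(BJ)/def2-SVP in the gas phase and the energies are given in electronic energy, unless something else is named; a barrier is counted from the complex of the two partners; the bond orders are of Wiberg's kind, in the IAO basis.

On the number of stops, the path has a single stage.

Now walk along it from the reactant end. The things to watch at the opening point are the distance between N9 and C1, the distance between H1 and C5, and the grip that C1 still has on H1. In the computed path, 26% into the stretch of the path in which the bonds change, the electronic energy at B3LYP-D3(BJ)/def2-SVP in the gas phase stands at 8.0 kcal/mol above the complex of the two partners; C5-H1 is 2.19 Å long (bond order 0.05), N9-C1 is 2.01 Å long (0.29), C1-H1 is 1.14 Å long (0.86).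

The next thing to look for is the top. According to the calculation, the transition state comes at 60% of the stretch of the path in which the bonds change. The climb to it comes out as a barrier in electronic energy above the complex of the two partners at B3LYP-D3(BJ)/def2-SVP in the gas phase that comes to 11.7 kcal/mol. A single-point check on the same geometries returns a barrier in electronic energy above the complex of the two partners at ωB97M-V/def2-TZVP//B3LYP-D3(BJ)/def2-SVP in the gas phase that comes to 16.8 kcal/mol.

The hydrogen is the remaining question. It has one bond to give up and one to pick up, and the two events can be compared directly. For this pair, along the path C1-H1 and C5-H1 change together.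

What is left is the far end of the stretch. Look there at where H1 has ended up, at what remains between it and C1, and at the formyl carbon on N9: 99% into the stretch of the path in which the bonds change, the electronic energy at B3LYP-D3(BJ)/def2-SVP in the gas phase stands at 31.2 kcal/mol below the complex of the two partners; C5-H1 is 1.12 Å long (bond order 0.88), N9-C1 is 1.44 Å long (1.10), C1-H1 is 2.10 Å long (0.03).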